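`O=S(=O)(c1ccc(cc1)-c1ccc(cc1)C(=O)N(C)c1ccccc1)[CH2:8].N#C[CH:3]=[CH2:9]`

The bonds to name are C8-C9 and C9-C3, in the reaction `O=S(=O)(c1ccc(cc1)-c1ccc(cc1)C(=O)N(C)c1ccccc1)[CH2:8].N#C[CH:3]=[CH2:9]>>c1ccc(N(C)C(=O)c2ccc(cc2)-c2ccc(cc2)S(=O)(=O)[CH2:8][CH2:9][CH:3]C#N)cc1`. C8-C9 forms, C9-C3 becomes single, and nothing else is drawn as made or broken. In kind, the step is an addition of a carbon radical to an alkene that carries an acceptor group.

What sits on the reacting atoms? In the substrate, C8 is a methylene end bonded to the sulfur of a sulfonyl group. That sulfur is joined to one ring of a biaryl unit, and the other ring carries an amide group. In the acrylonitrile, C3 bears the cyano group and C9 is a methylene end.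

Which alkene carbon does C8 meet? The drawing names C9, the carbon that bears only hydrogens. The product is drawn with its radical centre on C3, right beside the cyano group, and C8 now sits in a chain of three carbons with C9 in the middle.

How long are the two bonds at the transition state? The computed structure has C8-C9 of length 2.32 Å at the saddle and C9-C3 at 1.35 Å at the saddle. For comparison, the alkene bond shows C9-C3 of length 1.33 Å at the path's reactant end and C9-C3 at 1.49 Å in the path's last minimum. The new bond shows C8-C9 at 1.52 Å at the end of the path.

How high does the barrier lie? The neural network potential OrbMol v2 gave coordinates and energies. Here, counting starts at the partners' complex, with gas-phase electronic energy. This addition has a barrier that comes to 5.5 kcal/mol. Just one starting arrangement and conformer of the partners was followed.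

And where does the step finish in energy? The calculation puts it at a reaction energy of -33.7 kcal/mol from one end of the path to the other. The potential was trained to match ωB97M-V/def2-TZVPD.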